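How far along its path does the saddle point of this step lie, and where does the step stand among those of its class? At the reactant end of the path, before any bond has started to change, the two molecules of the reaction are still apart, as drawn here: `C/[CH:7]=[N+:8](/C)[O-:2].C[C:3](C(F)(F)F)=[O:1]>>C[C@@H:7]1[N:8](C)[O:2][C@@:3](C)(C(F)(F)F)[O:1]1`. The nitrone is `C/[CH:7]=[N+:8](/C)[O-:2]` and the ketone is `C[C:3](C(F)(F)F)=[O:1]`. The step drawn here, read from left to right, is a 1,3-dipolar cycloaddition of a nitrone to a carbonyl group.

In the nitrone, C7 carries a methyl group and one hydrogen and is double-bonded to N8. N8 bears the formal positive charge and a methyl group of its own, and it is joined to O2, which bears the formal negative charge. The atoms C7, N8 and O2 thus form a chain with N8 in the middle, and the two ends of that chain are the atoms that take up new bonds. In the ketone, C3 is double-bonded to O1 and carries a methyl group and a trifluoromethyl group. The three fluorine atoms stand on the carbon next to C3, and C3 itself bears neither fluorine nor hydrogen.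

Two bonds form. C7-O1 forms between the carbon end of the nitrone and the oxygen of the ketone. O2-C3 forms between the oxygen end of the nitrone and the carbonyl carbon of the ketone. C7-N8 drops to a single bond, and O1-C3 drops to a single bond. No atom leaves either molecule. The product is a five-membered ring with no double bond in it. Going round it from C7, the sequence is N8, O2, C3, O1 and back to C7. In the product N8 and O2 carry no formal charge, and N8 still bears its methyl group. C7 keeps its methyl group and its hydrogen, and it now holds O1 and N8. C3 keeps its methyl and trifluoromethyl groups, and it now holds O1 and O2. The saddle point of this path has the exo shape.

At B3LYP-D3(BJ)/def2-SVP in the gas phase: electronic energies, counted from the complex of the two partners; a bond's progress is the share made of its change in Wiberg bond order between the path's two ends. The barrier comes to 13.4 kcal/mol, the reaction energy to -6.9 kcal/mol. The saddle point in numbers: C7-O1 2.02 Å (bond order 0.33) and O2-C3 1.76 Å (bond order 0.55). The 35 steps of its class, computed alike, have a median of 47% for how far the two forming bonds have come at the saddle point, and eight of ten lie between 44% and 49%; here it is 46% on the mean: this step lies inside that span. These steps split at their median reaction energy, -6.6 kcal/mol: the more downhill half has its saddle points at a median of 46%, the other half at 47%: within a point of each other: in this class the two halves do not part; this step is of the more downhill half. Three classes computed alike, in the order of their median reaction energies, each with that median and with the median of how far the bonds have come at its saddle points: 37 steps of the kind a 1,3-dipolar cycloaddition of a nitrile ylide to a nitrile: -58.2 kcal/mol, 23%; 181 steps of the kind a Diels-Alder reaction of a 2-pyrone with an alkene: -14.4 kcal/mol, 40%; this step's own class, 35 steps: -6.6 kcal/mol, 47%. In this step's class the bonds have come within 3 points of the class's median in eight of ten or more of the steps: so much to allow for on a next step of the class. At the more reliable ωB97M-V/def2-TZVP the median reaction energy for the Diels-Alder reaction of a 2-pyrone with an alkene would be about -21 kcal/mol in place of -14.4 kcal/mol.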